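`CC(C)O[C@@H:4]1[CH2:6][C:3](=O)[CH2:5]1`

The bonds C6-C4 and C5-C3 in `CC(C)O[C@@H:4]1[CH2:6][C:3](=O)[CH2:5]1>>CC(C)O[CH:4]=[CH2:5].O=[C:3]=[CH2:6]` are the ones that have to be broken, and no new bond has to be made between atoms that stand apart in the reactant. The step drawn here, read from left to right, is a [2+2] cycloreversion of a cyclobutanone to a ketene and an alkene.

The reactant, `CC(C)OC1CC(=O)C1`, is a four-membered carbocycle with a ketone carbon in the ring and an isopropoxy group on the ring carbon across from it. The products are `C=COC(C)C`, isopropyl vinyl ether, and `C=C=O`, the parent ketene. With its labels the reactant reads `CC(C)O[C@@H:4]1[CH2:6][C:3](=O)[CH2:5]1`. C3 is the carbonyl carbon, C4 is the ring carbon that bears the ether oxygen and one hydrogen, and C5 and C6 are the methylene carbons. Each of C5 and C6 is bonded to both C3 and C4, while C3 and C4 are not bonded to each other.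

C6-C4 breaks between a methylene carbon and the oxygen-bearing carbon. C5-C3 breaks between the other methylene carbon and the carbonyl carbon. The ring bonds that remain are C6-C3 and C4-C5, and these two define the fragments: C3 with C6, and C4 with C5. Each bond that breaks joins an atom of one fragment to an atom of the other.

C6-C3 rises to a double bond in `O=[C:3]=[CH2:6]`. The carbonyl oxygen stays on C3, so C3 is the central carbon of the ketene, doubly bonded to both oxygen and C6, and C6 is its methylene end. C4-C5 rises to a double bond in `CC(C)O[CH:4]=[CH2:5]`. The isopropoxy group stays on C4, which keeps its hydrogen, and C5 is the terminal methylene of the vinyl ether.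

Of the four carbons that change their bonds, C3 carries the carbonyl oxygen and C4 carries the ether oxygen, whereas C5 and C6 carry hydrogen alone. No bond to hydrogen changes, and the isopropyl group, attached through oxygen to C4, keeps all of its own bonds.

At B3LYP-D3(BJ)/def2-SVP in the gas phase: electronic energies, counted from the minimum at the reactant end of the path; a bond's progress is the share made of its change in Wiberg bond order between the path's two ends. The step has a barrier of 37.8 kcal/mol and a reaction energy of +18.7 kcal/mol. The saddle point in numbers: C6-C4 2.67 Å (bond order 0.23) and C5-C3 1.68 Å (bond order 0.70). The 32 steps of its class, computed alike, have a median of 52% for how far the two breaking bonds have come at the saddle point, and eight of ten lie between 49% and 56%; here it is 51% on the mean: this step lies inside that span. Up to a reaction energy of +22.7 kcal/mol, their median, these steps make up the less uphill half, with saddle points at a median of 51%; the other half at 52%: in this class the two halves do not part clearly; this step is of the less uphill half. Three classes computed alike, in the order of their median reaction energies, each with that median and with the median of how far the bonds have come at its saddle points: 1,461 steps of the kind a 1,3-dipolar cycloaddition of a nitrile oxide to an alkene: -34.6 kcal/mol, 26%; 53 steps of the kind a [2+2] cycloaddition of a ketene with an alkene to a cyclobutanone: -28.4 kcal/mol, 41%; this step's own class, 32 steps: +22.7 kcal/mol, 52%. Over the steps of this step's class the bond in C6-C4's place is the further along at the saddle point in 97 of every 100, the one in C5-C3's place in 0; in 3 the two are level or no call can be made; in this step C6-C4 is the further along. At the more reliable ωB97M-V/def2-TZVP the median reaction energy for the 1,3-dipolar cycloaddition of a nitrile oxide to an alkene would be about -45 kcal/mol in place of -34.6 kcal/mol.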